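Look at the groups on the reacting atoms, as drawn: `C=CC[N+:5](=[CH2:7])[O-:3].CC(C)(C)[C:8]#[CH:6]>>C=CC[N:5]1[CH2:7][C:8](C(C)(C)C)=[CH:6][O:3]1`. The step drawn here, read from left to right, is a 1,3-dipolar cycloaddition of a nitrone to an alkyne. What sits on the nitrone? Its nitrogen N5 carries an allyl group, a double bond to the methylene carbon C7, and the oxygen O3; N5 bears the formal plus charge and O3 the formal minus charge. And on the alkyne? C8 carries a tert-butyl group, and C6, at the other end of the triple bond, carries one hydrogen. Which bonds change as you pass from left to right? Two bonds form. C7-C8 forms between the methylene carbon and the alkyne carbon that bears the tert-butyl group; O3-C6 forms between the oxygen and the alkyne carbon that bears the hydrogen. C7-N5 drops to a single bond. C8-C6, a triple bond in the alkyne, is a double bond in the product. What do you have on the right? A neutral molecule with a five-membered ring of N5, C7, C8, C6 and O3. Each barrier stands above the separated molecules; barriers are told in electronic energy, at B3LYP-D3(BJ)/def2-SVP; every structure stays as optimised in the gas phase; a solvent model changes the energy alone. The barrier of this step is 8.8 kcal/mol in the gas phase, 10.6 kcal/mol in a conductor-like polarizable continuum model of toluene: the change of medium shifts the barrier by +1.8 kcal/mol. Looking at all 474 counted steps of this class, the median of the shifts is +2.1 kcal/mol, and +1.3 kcal/mol to +2.7 kcal/mol is the span of eight in ten; this step, itself counted, lies within that span. Should a further step of the class come up, its barrier in the gas phase plus 2.1 kcal/mol stands for the one in the conductor-like model of toluene, plus or minus 0.8 kcal/mol (so far does the span reach from its median); the margin is on the shift alone, not on how true the continuum model is. Carried out on this step, the rule gives 8.8 kcal/mol plus 2.1 kcal/mol, that is 10.9 kcal/mol; the barrier computed in the conductor-like model of toluene is 10.6 kcal/mol, a distance of 0.3 kcal/mol, inside the margin; with nothing added the gap would be 1.8 kcal/mol.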